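A: Take the step `C[C:8]#[N+:4][CH-:9][C:2](F)=[CH2:6]>>C[C:8]1=[N:4][CH:9]=[C:2](F)[CH2:6]1`. C8 carries a methyl group and a triple bond to N4, which bears the formal plus charge. C9 bears the formal minus charge and one hydrogen, C2 carries the fluorine, and C6 is a methylene end.

B: How are the reacting atoms linked?

A: The chain runs C8, N4, C9, C2, C6, so its two ends are C8 and C6. C8-C6 forms. C2-C6 drops to a single bond, and C9-C2 rises to a double bond. C8-N4 is triple on the left and double on the right. The product as drawn is a five-membered ring.

B: What do we call it?

A: The step drawn here, read from left to right, is a 1,5-electrocyclisation of a C-vinyl nitrile ylide.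

B: Then the open questions. How high is the saddle point between these two structures, and what does one number mean when the count can start from different points and run at different levels?

A: The level is ωB97M-V/def2-TZVP//B3LYP-D3(BJ)/def2-SVP in the gas phase and the energies are given in electronic energy, unless something else is named; a barrier is counted from the reactant at its lowest located minimum. For this saddle point the calculation finds a barrier of 12.0 kcal/mol in electronic energy above the reactant at its lowest located minimum at ωB97M-V/def2-TZVP//B3LYP-D3(BJ)/def2-SVP in the gas phase.

B: The path has a reactant end of its own. What does the count from that point give?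

A: That count comes to a barrier of 11.8 kcal/mol in electronic energy above the minimum at the reactant end of the path at ωB97M-V/def2-TZVP//B3LYP-D3(BJ)/def2-SVP in the gas phase.

B: Now keep the geometries and change the level. What comes out?

A: On the geometries optimised at B3LYP-D3(BJ)/def2-SVP, the saddle point's and those of the minima on both sides, the barrier in electronic energy above the reactant at its lowest located minimum in the gas phase comes to 15.2 kcal/mol at B3LYP-D3(BJ)/def2-SVP, 13.9 kcal/mol at B3LYP-D3(BJ)/6-31G(d), 14.4 kcal/mol at M06-2X/6-31G(d), 13.8 kcal/mol at ωB97X-D/def2-TZVP and 12.0 kcal/mol at ωB97M-V/def2-TZVP.

B: And set against the level that made the geometries?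

A: Taking them in turn, set against B3LYP-D3(BJ)/def2-SVP, B3LYP-D3(BJ)/6-31G(d)//B3LYP-D3(BJ)/def2-SVP lowers the barrier, counted from the reactant at its lowest located minimum, by 1.3 kcal/mol, both in electronic energy in the gas phase. Next, set against B3LYP-D3(BJ)/def2-SVP, M06-2X/6-31G(d)//B3LYP-D3(BJ)/def2-SVP moves the barrier, counted from the reactant at its lowest located minimum, by 0.8 kcal/mol, which counts as about the same, both in electronic energy in the gas phase. And set against B3LYP-D3(BJ)/def2-SVP, ωB97X-D/def2-TZVP//B3LYP-D3(BJ)/def2-SVP lowers the barrier, counted from the reactant at its lowest located minimum, by 1.4 kcal/mol, both in electronic energy in the gas phase.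

B: What do the continuum models do to the barrier?

A: For the one solvent, going from the gas phase to a conductor-like polarizable continuum model of acetonitrile at B3LYP-D3(BJ)/def2-SVP, in electronic energy, moves the barrier, counted from the reactant at its lowest located minimum, by 0.3 kcal/mol, which counts as about the same, and going from the gas phase to the SMD (solvation model based on density) continuum model of acetonitrile at B3LYP-D3(BJ)/def2-SVP, in electronic energy, moves the barrier, counted from the reactant at its lowest located minimum, by 0.2 kcal/mol, which counts as about the same. For the other, going from the gas phase to a conductor-like polarizable continuum model of toluene at B3LYP-D3(BJ)/def2-SVP, in electronic energy, moves the barrier, counted from the reactant at its lowest located minimum, by 0.1 kcal/mol, which counts as about the same, and going from the gas phase to the SMD (solvation model based on density) continuum model of toluene at B3LYP-D3(BJ)/def2-SVP, in electronic energy, moves the barrier, counted from the reactant at its lowest located minimum, by 0.4 kcal/mol, which counts as about the same.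

B: Where does the step lead, once the ring has closed?

A: The step shows a reaction energy of -37.4 kcal/mol in electronic energy between the minima at the two ends of the path at B3LYP-D3(BJ)/def2-SVP in the gas phase. The same step carries a reaction energy of -45.9 kcal/mol in electronic energy between the minima at the two ends of the path at ωB97M-V/def2-TZVP//B3LYP-D3(BJ)/def2-SVP in the gas phase.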